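Look at what sits on the reacting atoms in this drawing: `C/[CH:1]=[N+:4](/C)[O-:2].FC(F)[C:8](C(F)(F)F)=[O:3]>>C[C@@H:1]1[N:4](C)[O:2][C@:8](C(F)F)(C(F)(F)F)[O:3]1`. The step drawn here, read from left to right, is a 1,3-dipolar cycloaddition of a nitrone to a carbonyl group.

Start on the left with the nitrone. What do you find at C1? A methyl group, one hydrogen and a double bond to N4. N4 carries a methyl group of its own and a formal positive charge, and O2, the oxygen bonded to N4, carries a formal negative charge.

Now take the partner, a ketone. Its carbonyl carbon is C8, double-bonded to O3. What stands on C8 besides O3? You see a difluoromethyl group and a trifluoromethyl group, so this ketone has two different fluorinated groups on its carbonyl carbon.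

How many molecules do you count on each side? Two on the left, and on the right one neutral molecule built on a five-membered ring of one nitrogen, two oxygens and two carbons.

Which bonds are new? C1-O3 forms, joining the nitrone carbon to the carbonyl oxygen. O2-C8 forms, joining the nitrone oxygen to the carbonyl carbon. And the two double bonds? C1-N4 drops to a single bond, and O3-C8 drops to a single bond. The formal charges on N4 and O2 are gone from the drawing on the right. There, C1 and C8 are both stereocentres, each with its configuration drawn.

Both reaction energies are taken between the separate, relaxed molecules of the two sides, the reactant side's energy being taken off the product side's; in this class two molecules become one; the geometries, the harmonic frequencies and the energies all come from one level, B3LYP-D3(BJ)/def2-SVP in the gas phase. This step has an electronic reaction energy of -28.2 kcal/mol; with zero-point energy it stands at -24.1 kcal/mol: a correction of +4.1 kcal/mol. Every vibration keeps some energy even at absolute zero, its zero-point energy; two molecules end as one, so free motion has turned into further vibrations, and the product side holds more zero-point energy. For the 22,029 computed steps of whatever class in which two molecules become one, the largest with 28 non-hydrogen atoms, around a median of +4.5 kcal/mol, four in five of the corrections lie from +3.4 kcal/mol to +5.6 kcal/mol; without a class to go by, the estimate is the electronic reaction energy plus 4.5 kcal/mol, give or take 1.1 kcal/mol. That margin comes from the classes counted, most of them cycloadditions, and holds less often outside them. Among 36 counted steps of this class the median correction is +3.9 kcal/mol; +3.4 kcal/mol to +4.5 kcal/mol holds four in five; this step's own correction lies inside that range. On a further step of the class the estimate of the reaction energy with zero-point energy is its electronic reaction energy plus 3.9 kcal/mol, give or take 0.6 kcal/mol, that range's farthest reach from its median; what the margin covers is the correction's spread, not the error of a reaction energy. On this step the coarser rule gives -23.7 kcal/mol against -24.1 kcal/mol computed: 0.4 kcal/mol apart, inside the coarser rule's margin of 1.1 kcal/mol. The class's rule on this step: -28.2 kcal/mol plus 3.9 kcal/mol gives -24.3 kcal/mol, 0.2 kcal/mol from the computed -24.1 kcal/mol, inside the class's margin of 0.6 kcal/mol; here the class's rule comes nearer.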